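Groups on the reacting atoms first, straight off the drawing: `COc1ccc([C:1]([CH:6]=[O:5])=[C:3](C)[CH3:7])cc1>>COc1ccc(/[C:1](=[CH:6]/[OH:5])[C:3](C)=[CH2:7])cc1`. As drawn, from left to right, this step is a [1,5] sigmatropic shift of hydrogen from a methyl group, cis to the carbonyl group, to the oxygen of an enone or enal, giving a dienol.

The reactant is an aldehyde: C6 bears one hydrogen and is double-bonded to O5. C6 sits on C1, and C1 also carries a para-methoxyphenyl ring. C1 is double-bonded to C3, and C3 carries two methyl groups. One of these methyl groups is C7, and H7 is one of its three hydrogens. O5 is bonded to C6 alone and bears no hydrogen. Reading along the chain, C7, C3, C1, C6 and O5 make five heavy atoms in a row, with H7 on one end and O5 on the other. The H7-C7 bond breaks and the H7-O5 bond forms. Between those two ends, C7-C3 rises to a double bond, C3-C1 drops to a single bond, C1-C6 rises to a double bond and C6-O5 drops to a single bond. What is new in the product is a hydroxyl group on C6, made of O5 and H7, and a methylene end at C7.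

The two barriers are taken from the reactant at its lowest located minimum; one level serves throughout, B3LYP-D3(BJ)/def2-SVP, for geometries and harmonic frequencies too; free energies are for an ideal gas at 1 atm, 298.15 K; in this class one molecule passes through the saddle point. A Gibbs free energy of activation adds to the electronic barrier the changes in zero-point energy, thermal enthalpy and, times minus the temperature, entropy. On this step a correction of -1.6 kcal/mol links the electronic barrier, 25.8 kcal/mol, to the barrier in free energy, 24.2 kcal/mol. 225 steps of the class are counted: their median correction is -1.6 kcal/mol, and four of five run from -2.0 kcal/mol to -1.2 kcal/mol; this step's correction lies inside that range. On a further step of the class take 1.6 kcal/mol off the electronic barrier and keep a margin of 0.4 kcal/mol: that held in at least four of five counted steps. Here: 25.8 kcal/mol less 1.6 kcal/mol leaves 24.2 kcal/mol, against 24.2 kcal/mol computed: 0.0 kcal/mol apart, inside the margin.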